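Both paths start from one molecule, `COc1ccc([C:6]2=[CH:7][CH:3]=[CH:4][C@@H:9]2[SiH3:8])cc1`, a five-membered carbon ring with two double bonds in it. C6 and C7 share one of these double bonds, C3 and C4 the other. The one saturated ring carbon, C9, bears a hydrogen and the silyl group, whose silicon atom is Si8. The methoxyphenyl group stands on C6. C9 has two neighbours in the ring, C6 and C4, and each of them is a possible new home for the silyl group. In both paths Si8-C9 breaks, in the same step in which a new bond from Si8 forms. All five ring carbons stay joined in the same sequence, and no bond of the methoxyphenyl group changes in either path.

Path 1, `COc1ccc([C:6]2=[CH:7][CH:3]=[CH:4][C@@H:9]2[SiH3:8])cc1>>COc1ccc([C:6]2=[CH:9][C@@H:4]([SiH3:8])[CH:3]=[CH:7]2)cc1`, carries the silyl group to C4. Si8-C4 forms and Si8-C9 breaks. C9-C6 and C3-C7 each rise to a double bond, and C4-C3 and C7-C6 each drop to a single bond. C4 keeps its hydrogen and becomes the saturated ring carbon, and C9 keeps its hydrogen and becomes part of a double bond to C6. The product is `COc1ccc(C2=C[C@@H]([SiH3])C=C2)cc1`, with the methoxyphenyl group still on a doubly bonded carbon.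

Path 2, `COc1ccc([C:6]2=[CH:7][CH:3]=[CH:4][C@@H:9]2[SiH3:8])cc1>>COc1ccc([C@@:6]2([SiH3:8])[CH:7]=[CH:3][CH:4]=[CH:9]2)cc1`, carries the silyl group to C6. Si8-C6 forms and Si8-C9 breaks. C9-C4 and C7-C3 each rise to a double bond, and C6-C7 and C3-C4 each drop to a single bond. The product is `COc1ccc([C:6]2([SiH3:8])[CH:7]=[CH:3][CH:4]=[CH:9]2)cc1`, in which C6 is the saturated ring carbon and bears both the silyl group and the methoxyphenyl group.

The fork therefore lies in the receiving carbon: C4, which bears a hydrogen, or C6, which bears the aryl ring. How far has each path come at its saddle point? How high is each barrier, and which path has the lower one? Where do the two transition states differ, and how do the two products compare?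

For the bonding changes, the charges are IAO charges and the bond orders are of Wiberg's kind, in the IAO basis, at B3LYP-D3(BJ)/def2-SVP. Along the reaction coordinate, the transition state is central in both paths.

Energies come next, and the level is ωB97M-V/def2-TZVP//B3LYP-D3(BJ)/def2-SVP in the gas phase and the energies are given in electronic energy, unless something else is named; a barrier is counted from the reactant at its lowest located minimum. In the calculation, going from path 1 to path 2 raises the barrier in electronic energy above the reactant at its lowest located minimum at ωB97M-V/def2-TZVP//B3LYP-D3(BJ)/def2-SVP in the gas phase by 1.5 kcal/mol, from 12.9 kcal/mol to 14.4 kcal/mol. Of these two routes, path 1 is favoured over path 2, of the paths computed.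

What do the two saddle points have in common, and what separates them? Set side by side, the two paths are about the same in the mean share of their change in bond order that the two forming and breaking bonds have made, the charge on Si8, the charge on C9 and the synchronicity, all at the transition state. The receiving carbon is a different atom in each path, and its charge is the next thing to ask about. The optimised saddle points carry a charge of -0.25 e on C4 at the transition state of path 1 and a charge of -0.10 e on C6 at the transition state of path 2.

The products differ in where the silyl group ends up, and the next question concerns their energies. In the calculation, the reaction energy in electronic energy between the separate, relaxed molecules of the two sides at ωB97M-V/def2-TZVP//B3LYP-D3(BJ)/def2-SVP in the gas phase on path 2, 5.6 kcal/mol, is higher than that on path 1, 0.8 kcal/mol.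

A second pair of barriers stands beside the first: the barrier in electronic energy above the reactant at its lowest located minimum at B3LYP-D3(BJ)/def2-SVP in the gas phase on path 1, 15.0 kcal/mol, is lower than that on path 2, 17.1 kcal/mol.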